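The forecaster's first thought, looking at `[H]/[N:9]=[N:6]\C` next to `C=C(C)[CH2:8][OH:3]`, would be of two hydrogens handed from the alcohol to the diazene. Let us put the atoms on the board ourselves. In the reactants H8 is bonded to C8 and H3 is bonded to O3, and N6, which carries the methyl group, is doubly bonded to N9. In the products `C=C(C)[CH:8]=[O:3]` and `C[NH:6][NH2:9]` the N6-H8 bond forms, the N9-H3 bond forms, H8-C8 breaks and H3-O3 breaks. C8-O3 rises to a double bond, and N6-N9 drops to a single bond. The reacting atoms form a ring of six at the saddle point.

Now the reasoning from the structures alone. The forecaster reasoned that reducing the nitrogen-nitrogen double bond should release more than oxidising the alcohol costs, and that the energy change should be small enough to leave the transition state central. The forecaster thought that H8 should carry hydride-like character and should sit about evenly between C8 and N6. For the hydroxyl hydrogen the forecaster argued that its transfer should wait on charge building up on nitrogen, and that N9-H3 should therefore still be rather long. On the barrier, the forecaster reasoned that the allylic position should weaken H8-C8 and should stabilise the developing carbonyl group. It thought that the methyl group on N6 should make the diazene a slightly poorer taker of hydrogen. The forecaster judged that attraction between the two partners in the compact ring should help as well, and that the barrier should come out as a moderate one.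

The saddle point and the energies are the RGD1 data set's: electronic energies at B3LYP-D3/TZVP in the gas phase, each side as the set optimised it, each molecule on its own. The set assigned the saddle point to this reaction with a trained classifier and reports no path followed from it at a DFT level. Bond orders (Wiberg, IAO basis) and IAO charges are ours, at B3LYP-D3(BJ)/def2-SVP on the set's geometries.

We take the carbon-bound hydrogen to begin with. The optimised saddle point has an H8-C8 distance of 1.29 Å at the transition state and an N6-H8 distance of 1.37 Å. On that new bond to N6: the forecast of 1.35 Å for N6-H8 was 0.02 Å too short, which counts as a hit. In bond-order terms, at the transition state, H8-C8 and N6-H8 are about equally far along.

Next we look at the hydroxyl hydrogen. Between oxygen and nitrogen we find an H3-O3 distance of 1.25 Å at the transition state and an N9-H3 distance of 1.22 Å. The forecast of 1.45 Å for N9-H3 was 0.23 Å too long. Setting the two new bonds to nitrogen side by side, the bond order of N9-H3 at the transition state, 0.51, is larger than that of N6-H8, 0.39.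

What about the two heavy-atom bonds of the ring? The calculation shows a C8-O3 bond order of 1.23 at the transition state and an N6-N9 bond order of 1.42.

How far has the whole ring come? Counting shares of change, on average the four forming and breaking bonds stand at 49% of their change in bond order, and we also get a synchronicity of 0.92 at the transition state. As for where the saddle point sits between the two sides, the blind forecast that the transition state would be central holds: the transition state is central.

That leaves the energies. Comparing the two sides gives a reaction energy that comes to -15.4 kcal/mol. For the way back we have a 38.2 kcal/mol reverse barrier above the separate products. In the forward direction the computed result is a barrier of 22.8 kcal/mol above the separate reactants. For this height, the blind forecast of 21.0 kcal/mol for the barrier was 1.8 kcal/mol too low, which counts as a hit. A second calculation, at the more reliable ωB97M-V/def2-TZVP//B3LYP-D3(BJ)/def2-SVP and with each molecule at its lowest located minimum, gives this step a forward barrier of 32.3 kcal/mol.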